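What barrier does the step `CC(=O)[C@H:3]1[CH:2]=[CH:5][CH2:1][S@@:6](=O)[O:4]1>>CC(=O)/[CH:3]=[CH:2]\[CH:5]=[CH2:1].O=[S:6]=[O:4]` have, how long are its two breaking bonds at the transition state, and where along the path does that transition state stand?

The forecaster thought that this six-membered ring should come apart with both of its breaking bonds stretched, but stretched unequally. The ring as drawn holds six atoms: C3, C2, C5, C1, S6 and O4. C3 carries an acetyl group and is bonded to O4. C1 is a methylene end bonded to S6, and C2 and C5 share the ring's double bond. C1-S6 and C3-O4 break. C2-C3 rises to a double bond, C1-C5 rises to a double bond, and C5-C2 drops to a single bond. O4-S6 rises to a double bond, so S6 leaves with its two oxygens as sulfur dioxide, and C1, C5, C2 and C3 remain as a diene with the acetyl group on C3.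

The step drawn here, read from left to right, is a retro-hetero-Diels-Alder loss of sulfur dioxide from a sultine to a diene.

The forecaster reasoned that C3-O4 was the weaker and the more polar of the two breaking bonds. It reasoned, mistakenly, that the acetyl group on C3 could delocalize negative charge building there while O4 departed with its partial negative charge (such a departure would leave C3 partly positive, not negative). From this the forecaster concluded that C3-O4 should be somewhat longer than C1-S6 at the transition state. The forecaster argued that a ring like this one should fall apart readily, because the carbon-oxygen bond was fragile and sulfur dioxide was a very stable small molecule. It concluded that the acetyl group should make this fragmentation easier still. The forecaster inferred its figure for the barrier from these points. The forecaster judged that both bonds would be broken to a roughly equal degree and concluded that the transition state would sit centrally between reactant and products.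

Now the energies. What follows is electronic energy with zero-point energy at ωB97M-V/def2-TZVP on geometries from B3LYP-D3(BJ)/def2-SVP in the gas phase wherever nothing else is named, with each barrier counted from the reactant at its lowest located minimum. The climb from the reactant to the transition state is the quantity asked for, and the calculation finds a barrier in electronic energy with zero-point energy above the reactant at its lowest located minimum at ωB97M-V/def2-TZVP//B3LYP-D3(BJ)/def2-SVP in the gas phase that comes to 28.8 kcal/mol. The blind forecast of 24.0 kcal/mol for the barrier in electronic energy with zero-point energy above the reactant at its lowest located minimum at ωB97M-V/def2-TZVP//B3LYP-D3(BJ)/def2-SVP in the gas phase was 4.8 kcal/mol too low. The whole step comes with a reaction energy in electronic energy with zero-point energy between the separate, relaxed molecules of the two sides at ωB97M-V/def2-TZVP//B3LYP-D3(BJ)/def2-SVP in the gas phase that comes to 5.0 kcal/mol.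

The transition state itself has a single imaginary frequency of 382i cm-1. The path runs in one stage. At this saddle point the reacting atoms form a ring of six atoms, exo and s-cis: the non-reacting carbonyl group on C3 has its oxygen on the same side of its bond to C3 as the forming double bond C2-C3. C1-S6 makes up 31% of the stretching of the two breaking bonds in the imaginary mode, and C3-O4 makes up 69% of the stretching of the two breaking bonds in the imaginary mode.

Two distances answer the next part of the question. The carbon-sulfur bond has a C1-S6 distance of 1.89 Å at the reactant end of the path and a C1-S6 distance of 2.27 Å at the transition state. The forecast of 2.25 Å for C1-S6 was 0.02 Å too short, which counts as a hit. The carbon-oxygen bond in the optimised structure has a C3-O4 distance of 1.45 Å at the reactant end of the path and a C3-O4 distance of 1.98 Å at the transition state. The forecast of 2.30 Å for C3-O4 was 0.32 Å too long.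

The last part of the question concerns the electronic structure of the saddle point. By bond order is meant the Wiberg bond order in the IAO basis, by charge the IAO charge, at B3LYP-D3(BJ)/def2-SVP. The bond order of C3-O4 at the transition state, 0.37, is smaller than that of C1-S6, 0.44. The carbon framework of the ring shows a C1-C5 bond order of 1.38 at the transition state, a C2-C3 bond order of 1.36 and a C5-C2 bond order of 1.47. The sulfur end of the ring shows an O4-S6 bond order of 1.10. C1-S6 stands at 49% of its change in bond order, and C3-O4 stands at 60% of its change in bond order. The two breaking bonds have made 54% of their change in bond order on average. The blind forecast that the transition state would be central holds: the transition state is central.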